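A: Here is the ring as drawn, `[H]/N=[C:8]1\[O:1][CH2:7][C:3]1(C)C`: four atoms, O1, C8, C3 and C7, with an imine nitrogen outside the ring on C8 and two methyl groups on C3. The forecaster's first thought was that this ring should split across into two unsaturated fragments.

B: Which bonds have to go for that?

A: C3-C7 breaks and O1-C8 breaks. What is left is `CC(C)=C=N` on one side and `C=O` on the other. No new bond forms between atoms that were unbonded.

B: How did the forecaster picture the two ruptures?

A: The forecaster reasoned that a four-centre splitting would be unfavourable if both bonds went evenly. It expected a lopsided transition state. O1-C8 should stretch at the smaller cost, the forecaster argued, since C8 is trigonal and the imine nitrogen could take up electron density.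

B: And the carbon-carbon bond?

A: The forecaster thought that C3-C7 would have no such help and would be the harder bond. It expected that bond to be stretched further at the saddle point than O1-C8, because the harder bond would have to be on its way to breaking before collapse to products.

B: Where on the path would that place the saddle point?

A: The forecaster judged that both bonds would be elongated and neither gone, so it guessed a central transition state.

B: And the height?

A: The forecaster reasoned that a whole carbon-carbon bond would have to be paid for with only partial compensation. It expected the opening of the small ring and the new cumulated system to bring the cost down against an all-carbon ring.

B: Then to the optimised structures. What do the two bonds look like at the start?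

A: The ring begins with C3-C7 measuring 1.55 Å at the reactant end of the path and O1-C8 measuring 1.38 Å.

B: And C3-C7 at the saddle point?

A: There the geometry has C3-C7 measuring 1.81 Å at the transition state. On that distance, the forecast of 2.10 Å for C3-C7 came out 0.29 Å too long.

B: Now the other bond.

A: The same structure shows O1-C8 measuring 2.27 Å. The forecast of 1.90 Å for O1-C8 came out 0.37 Å too short.

B: Lengths are one gauge. What do the bond orders say, and how are they defined?

A: A word on definitions: bond orders are Wiberg bond orders in the IAO basis and charges are IAO charges, at B3LYP-D3(BJ)/def2-SVP. With these, the bond order of O1-C8 at the transition state, 0.16, is smaller than that of C3-C7, 0.58.

B: What about the two bonds that stay?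

A: The calculation finds a C3-C8 bond order of 1.20 at the transition state and a C7-O1 bond order of 1.33.

B: Does charge move within the ring?

A: Oxygen carries a charge of -0.37 e on O1 at the reactant end of the path and a charge of -0.65 e on O1 at the transition state. Its former partner has a charge of 0.35 e on C8 at the reactant end of the path and a charge of 0.40 e on C8 at the transition state.

B: How far along is each breaking bond, counted against its product value?

A: C3-C7 has covered 42% of the way to its product bond order, whereas O1-C8 has covered 85% of the way to its product bond order. Over the pair, the two breaking bonds have made 64% of their change in bond order on average.

B: Which brings us to the position of the saddle point.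

A: The blind forecast that the transition state would be central does not hold: the transition state is late.

B: Is it a proper saddle point, and what moves in it?

A: It has a single imaginary frequency of 740i cm-1. In that mode, of the stretching of the two breaking bonds in the imaginary mode, C3-C7 makes up 49%.

B: Are there any stops on the way?

A: As for the profile, the path has a single stage.

B: Now the energies. How are they counted?

A: The convention once: energies are given in electronic energy at M06-2X/def2-TZVP//B3LYP-D3(BJ)/def2-SVP in the gas phase, unless something else is named, and a barrier is counted from the minimum at the reactant end of the path. The fragments come out with a 30.0 kcal/mol reaction energy in electronic energy between the minima at the two ends of the path at M06-2X/def2-TZVP//B3LYP-D3(BJ)/def2-SVP in the gas phase.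

B: And the climb itself?

A: The splitting of the ring has a 66.1 kcal/mol barrier in electronic energy above the minimum at the reactant end of the path at M06-2X/def2-TZVP//B3LYP-D3(BJ)/def2-SVP in the gas phase. Against this value, the blind forecast of 40.0 kcal/mol for the barrier in electronic energy above the minimum at the reactant end of the path at M06-2X/def2-TZVP//B3LYP-D3(BJ)/def2-SVP in the gas phase came out 26.1 kcal/mol too low.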